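`C[C:7]1=[CH:6][CH2:5][S:8](=O)(=O)[CH2:4][CH:10]=[C:9]1c1ncco1>>C/[C:7]([CH:6]=[CH2:5])=[C:9](\c1ncco1)[CH:10]=[CH2:4].O=[S:8]=O`

`C[C:7]1=[CH:6][CH2:5][S:8](=O)(=O)[CH2:4][CH:10]=[C:9]1C#N>>C/[C:7]([CH:6]=[CH2:5])=[C:9](\C#N)[CH:10]=[CH2:4].O=[S:8]=O`

Read from left to right, both reactions drawn here are of one class: each is a cheletropic loss of sulfur dioxide from a 2,7-dihydrothiepine 1,1-dioxide to a hexa-1,3,5-triene whose middle double bond is cis along the chain.

The single change between the two structures is the group on C9: an oxazol-2-yl ring in the oxazol-2-yl member, a cyano group in the cyano member. Each reactant is a seven-membered ring of six carbons and one sulfur. S8 carries two oxygens and is bonded to the methylene carbons C5 and C4. From C5 the ring continues through C6 to C7, from C4 through C10 to C9, and C7 is bonded to C9. The two ring double bonds are C6-C7 and C9-C10, and C7 carries a methyl group in both members.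

In both reactions two bonds break, C5-S8 and C4-S8, and no bond forms between atoms that were unbonded. C5-C6, C7-C9 and C10-C4 each rise to a double bond. C6-C7 and C9-C10 each drop to a single bond.

C9 keeps its three neighbours: C7, C10 and the varied group. C4, which parts from sulfur, lies two bonds from C9, through C10. C5, which parts from sulfur too, lies three bonds from C9, through C7 and C6.

The products are sulfur dioxide, made up of S8 and its two oxygens, and an open chain running C4, C10, C9, C7, C6, C5, with the varied group on C9 and the methyl group on C7.

The zero of both barriers is the reactant at its lowest located minimum; a gap is called only where it is larger than 1.0 kcal/mol; the barriers are given in electronic energy, all of them at B3LYP-D3(BJ)/def2-SVP; each structure is the one optimised in the gas phase, with the solvent model added by a single-point calculation.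

The oxazol-2-yl member comes to a barrier of 22.7 kcal/mol in the gas phase, the cyano member to one of 21.3 kcal/mol: the two lie 1.4 kcal/mol apart, and the cyano member has the lower barrier.

In a conductor-like polarizable continuum model of acetonitrile one finds a barrier of 24.1 kcal/mol for the oxazol-2-yl member and of 22.5 kcal/mol for the cyano member; the gap is 1.6 kcal/mol, and the lower barrier is the cyano member's.

With the change of medium the oxazol-2-yl member's barrier moves by +1.4 kcal/mol and the cyano member's by +1.2 kcal/mol; with its sign, as the cyano member's barrier less the oxazol-2-yl member's, the gap reads -1.4 kcal/mol and then -1.6 kcal/mol: a move of 0.2 kcal/mol.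

With 128 pairs of 92 reactions of this class counted, the median size of a barrier's move is 1.2 kcal/mol, that of a gap's move 0.3 kcal/mol; 0.6 kcal/mol or less is the move of eight gaps in ten; of the 67 pairs whose gap is called in the gas phase, the order in the conductor-like model of acetonitrile is the same in 61, the reverse in none and too close to call in 6; this pair is among those counted.

As for a further pair of this class, the gap in the gas phase carries over to the conductor-like model of acetonitrile as it is, within 0.6 kcal/mol in eight cases of ten; a barrier by itself moves by 1.2 kcal/mol in the median, at least twice as far as a gap (0.3 kcal/mol); what is counted is what the change of medium does to a pair's gap, not the error of the continuum model.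

This pair's own move of the gap, 0.2 kcal/mol, lies within the 0.6 kcal/mol that covers eight cases of ten; the pair's order holds: the cyano member has the lower barrier in the gas phase and in the conductor-like model of acetonitrile.

How often such an estimate holds was counted on some computed cases of the class; for further cases it may hold less often.

With the geometries unchanged, a better level, ωB97M-V/def2-TZVP, gives gas-phase barriers of 40.0 kcal/mol for the oxazol-2-yl member and 37.7 kcal/mol for the cyano member.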